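Two bonds have to break in `O=[C:4]1[CH2:3]/[C:6](=C/OC(F)(F)F)[O:7]1>>O=[C:4]=[O:7].FC(F)(F)OC=[C:6]=[CH2:3]`: C3-C4 and O7-C6. As drawn, from left to right, this step is a loss of carbon dioxide from a 4-alkylidene beta-lactone to an allene.

As drawn, C4, C3, C6 and O7 make up a four-membered ring. C4 carries the carbonyl oxygen, C3 is the methylene of the ring, and C6 has an exocyclic double bond to a carbon that bears the trifluoromethoxy group. Both bonds that break lie in the ring, so the ring opens into two molecules. C4 departs with O7 and the carbonyl oxygen as carbon dioxide, while C3 and C6 remain in the allene. No bond between new partners forms as drawn. C3-C6 rises to a double bond, and C4-O7 rises to a double bond.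

The saddle point and the minima on both sides were optimised at B3LYP-D3(BJ)/def2-SVP in the gas phase, and every other level named below is a single point on those geometries. This discussion concerns one saddle point and ranks no level. How high does the saddle point stand above the ring, and how far does that number differ from level to level? Does the balance between the two sides keep its sign at each level?

What follows is electronic energy at B3LYP-D3(BJ)/def2-SVP in the gas phase wherever nothing else is named, with each barrier counted from the reactant at its lowest located minimum. For the optimised saddle point, the calculation arrives at a barrier in electronic energy above the reactant at its lowest located minimum at B3LYP-D3(BJ)/def2-SVP in the gas phase that comes to 54.5 kcal/mol. Single points on these structures begin with a barrier in electronic energy above the reactant at its lowest located minimum at B3LYP/def2-SVP//B3LYP-D3(BJ)/def2-SVP in the gas phase that comes to 56.0 kcal/mol. Next in the series comes a barrier in electronic energy above the reactant at its lowest located minimum at PBE0-D3(BJ)/def2-SVP//B3LYP-D3(BJ)/def2-SVP in the gas phase that comes to 60.0 kcal/mol. The series closes with a barrier in electronic energy above the reactant at its lowest located minimum at ωB97X-D/def2-TZVP//B3LYP-D3(BJ)/def2-SVP in the gas phase that comes to 60.1 kcal/mol.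

Now the balance between the ring on one side and carbon dioxide with the allene on the other. The optimised minima yield a reaction energy of -0.3 kcal/mol in electronic energy between the separate, relaxed molecules of the two sides at B3LYP-D3(BJ)/def2-SVP in the gas phase. Beside this stands a reaction energy of -3.1 kcal/mol in electronic energy between the separate, relaxed molecules of the two sides at B3LYP/def2-SVP//B3LYP-D3(BJ)/def2-SVP in the gas phase. The next single point brings a reaction energy of 7.2 kcal/mol in electronic energy between the separate, relaxed molecules of the two sides at PBE0-D3(BJ)/def2-SVP//B3LYP-D3(BJ)/def2-SVP in the gas phase. The series of reaction energies ends with a reaction energy of -0.7 kcal/mol in electronic energy between the separate, relaxed molecules of the two sides at ωB97X-D/def2-TZVP//B3LYP-D3(BJ)/def2-SVP in the gas phase.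

Each of these levels can now be set against the level of the geometry, taken in the same order. The dispersion term is the place to start: at B3LYP-D3(BJ)/def2-SVP, in electronic energy, the D3(BJ) dispersion term lowers the barrier, counted from the reactant at its lowest located minimum, by 1.5 kcal/mol. Turning to the second functional, on the same basis set, in electronic energy in the gas phase, the change from B3LYP-D3(BJ)/def2-SVP to PBE0-D3(BJ)/def2-SVP//B3LYP-D3(BJ)/def2-SVP raises the barrier, counted from the reactant at its lowest located minimum, by 5.5 kcal/mol. Turning to the third functional, now with another basis set, in electronic energy in the gas phase, the change from B3LYP-D3(BJ)/def2-SVP to ωB97X-D/def2-TZVP//B3LYP-D3(BJ)/def2-SVP raises the barrier, counted from the reactant at its lowest located minimum, by 5.6 kcal/mol.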